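Look at the reaction as drawn: `O=C1CC[N+:2](=[CH2:3])[N-:7]1.CO[C:4](C)=[CH2:8]>>CO[C@@:4]1(C)[N:7]2C(=O)CC[N:2]2[CH2:3][CH2:8]1`. Start with the left-hand partner, `[CH2:3]=[N+:2]1CCC(=O)[N-:7]1`. C3 is a methylene end, joined by a double bond to N2. N2 is drawn with a plus sign and N7, its neighbour in the ring, with a minus sign. On the other side of N7 sits the carbonyl carbon. The ring in that molecule has five atoms, and it holds a carbonyl group. Now the right-hand partner, `[CH2:8]=[C:4](C)OC`. C4 carries a methoxy group and a methyl group, and C8 is a methylene end joined to C4 by a double bond.

You can read the changes straight off the drawing. Two bonds form, C3-C8 and N7-C4. C3-N2 drops to a single bond, and C8-C4 drops to a single bond. In the product, `CO[C@:4]1(C)[CH2:8][CH2:3][N:2]2CCC(=O)[N:7]21`, C4 carries the methoxy group, the methyl group, N7 and C8. Its two rings have five atoms each and share a nitrogen-nitrogen bond. As drawn, from left to right, this step is a 1,3-dipolar cycloaddition of an azomethine imine to an alkene.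

Your job now is to follow the atoms along the path, and you need two conventions for that. Energies are given in electronic energy at B3LYP-D3(BJ)/def2-SVP in the gas phase and a barrier is counted from the complex of the two partners, unless something else is named. The bond orders are of Wiberg's kind, in the IAO basis.

Keep your eye on C3 and C8, and on N7 and C4. 26% into the stretch of the path in which the bonds change, the electronic energy at B3LYP-D3(BJ)/def2-SVP in the gas phase stands at 8.6 kcal/mol above the complex of the two partners; C3-C8 is 2.24 Å long (bond order 0.31), N7-C4 is 2.61 Å long (0.11). Where does the transition state lie? The transition state lies at 31% of the stretch of the path in which the bonds change. How high is it? The calculation gives an 8.9 kcal/mol barrier at B3LYP-D3(BJ)/def2-SVP in the gas phase, in electronic energy, above the complex of the two partners. Beside that barrier stands a 13.0 kcal/mol barrier at ωB97M-V/def2-TZVP//B3LYP-D3(BJ)/def2-SVP in the gas phase, in electronic energy, above the complex of the two partners.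

Which of the two new bonds has come further at that saddle point? At the transition state, C3-C8 is further along than N7-C4. What position does that give the transition state? At the transition state the two forming bonds stand, on average, at 27% of their change in bond order; under 40% counts as early and over 60% as late, so it is early; the per cent of the stretch measures something else, the place on the way. Do the two bonds change together or one after the other? Along the path N7-C4 lags behind C3-C8. At what points of the stretch does each reach the middle of its change? C3-C8 reaches half of its change at 36% of the stretch of the path in which the bonds change, and N7-C4 reaches half of its change at 70% of that stretch. The path runs in one stage.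

Now look again at C3-C8 and N7-C4. 97% into the stretch of the path in which the bonds change, the electronic energy at B3LYP-D3(BJ)/def2-SVP in the gas phase stands at 24.1 kcal/mol below the complex of the two partners; C3-C8 is 1.54 Å long (bond order 0.99), N7-C4 is 1.61 Å long (0.84). The point at 97% of that stretch is not the path's end: its energy stands 8.5 kcal/mol above the minimum at the product end of the path. For the step as drawn, the calculation finds a reaction energy of -32.6 kcal/mol at B3LYP-D3(BJ)/def2-SVP in the gas phase, in electronic energy, between the minima at the two ends of the path.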